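Question: for the ring-forming addition of `[CH2:4]=[CH:6]/[CH:9]=[CH:8]/C(F)(F)F` to `O=C/[CH:1]=[CH:7]/Cl`, how high is the barrier, and how does the number depend on the level at which it is evaluated?

Answer. Two new bonds have to be made: C4-C1 forms and C8-C7 forms. No bond of the drawn structures is broken outright. In the diene `FC(F)(F)/[CH:8]=[CH:9]/[CH:6]=[CH2:4]`, C4-C6 drops to a single bond, C9-C8 drops to a single bond, and C6-C9 rises to a double bond. In the other reactant, `O=C/[CH:1]=[CH:7]/Cl`, C1-C7 drops to a single bond. C4 is the unsubstituted methylene end of the diene, and C8 is the end that bears the trifluoromethyl group. C1 carries the aldehyde group and C7 carries the chlorine atom. The product `O=C[C@@H:1]1[CH2:4][CH:6]=[CH:9][C@H:8](C(F)(F)F)[C@H:7]1Cl` is a cyclohexene in which C1, C7 and C8 are stereocentres. At the saddle point the reacting atoms C1, C4, C6, C9, C8 and C7 form a ring of six atoms; the diene is s-cis there and the approach is endo.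

What do the structures leave open? How high does the saddle point lie above the two separate reactants? What energy does the closure of the ring set free? And what becomes of the barrier when other levels are applied to the same optimised structures?

A convention is needed for the energies: the level is B3LYP-D3(BJ)/def2-SVP in the gas phase and the energies are given in electronic energy, unless something else is named; a barrier is counted from the separated molecules. For the geometry's own level the calculation gives a barrier in electronic energy above the separated molecules at B3LYP-D3(BJ)/def2-SVP in the gas phase that comes to 12.2 kcal/mol. Alongside it stands a reaction energy of -43.1 kcal/mol in electronic energy between the separate, relaxed molecules of the two sides at B3LYP-D3(BJ)/def2-SVP in the gas phase.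

The other levels are single points on these structures, taken by name, beginning with those that share the name of the geometry's own level. The first yields a barrier in electronic energy above the separated molecules at B3LYP/6-31G(d)//B3LYP-D3(BJ)/def2-SVP in the gas phase that comes to 24.4 kcal/mol. As for the shift, set against B3LYP-D3(BJ)/def2-SVP, B3LYP/6-31G(d)//B3LYP-D3(BJ)/def2-SVP raises the barrier, counted from the separated molecules, by 12.2 kcal/mol, both in electronic energy in the gas phase. The reaction itself has a reaction energy of -32.4 kcal/mol in electronic energy between the separate, relaxed molecules of the two sides at B3LYP/6-31G(d)//B3LYP-D3(BJ)/def2-SVP in the gas phase.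

Next comes a barrier in electronic energy above the separated molecules at B3LYP-D3(BJ)/6-31G(d)//B3LYP-D3(BJ)/def2-SVP in the gas phase that comes to 12.3 kcal/mol. Here, set against B3LYP-D3(BJ)/def2-SVP, B3LYP-D3(BJ)/6-31G(d)//B3LYP-D3(BJ)/def2-SVP moves the barrier, counted from the separated molecules, by 0.1 kcal/mol, which counts as about the same, both in electronic energy in the gas phase.

The third single point returns a barrier in electronic energy above the separated molecules at B3LYP-D3(BJ)/def2-TZVP//B3LYP-D3(BJ)/def2-SVP in the gas phase that comes to 18.3 kcal/mol. Set against B3LYP-D3(BJ)/def2-SVP, B3LYP-D3(BJ)/def2-TZVP//B3LYP-D3(BJ)/def2-SVP raises the barrier, counted from the separated molecules, by 6.1 kcal/mol, both in electronic energy in the gas phase.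

Two levels of other names remain. One of them has a barrier in electronic energy above the separated molecules at M06-2X/6-311+G(d,p)//B3LYP-D3(BJ)/def2-SVP in the gas phase that comes to 16.2 kcal/mol, and set against B3LYP-D3(BJ)/def2-SVP, M06-2X/6-311+G(d,p)//B3LYP-D3(BJ)/def2-SVP raises the barrier, counted from the separated molecules, by 4.1 kcal/mol, both in electronic energy in the gas phase. The other has a barrier in electronic energy above the separated molecules at ωB97X-D/6-311+G(d,p)//B3LYP-D3(BJ)/def2-SVP in the gas phase that comes to 20.2 kcal/mol. Set against B3LYP-D3(BJ)/def2-SVP, ωB97X-D/6-311+G(d,p)//B3LYP-D3(BJ)/def2-SVP raises the barrier, counted from the separated molecules, by 8.0 kcal/mol, both in electronic energy in the gas phase.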